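Three bonds have to be made or broken in `COc1ccccc1[CH2:6][CH2:9][Se@:1](C)=[O:2]>>COc1ccccc1[CH:6]=[CH2:9].C[Se:1][OH:2]`: H6-O2 forms, H6-C6 breaks and C9-Se1 breaks. As drawn, from left to right, this step is a selenoxide syn elimination.

The reactant, `COc1ccccc1[CH2:6][CH2:9][Se@:1](C)=[O:2]`, is a benzene ring with a methoxy group on one ring carbon and a two-carbon chain on the neighbouring ring carbon. C6 is the chain carbon attached to the ring and carries H6; C9 is the methylene carbon attached to Se1. Se1 is bonded to C9, to a methyl group and, by a double bond as drawn, to O2. Se1 is drawn with a defined configuration. H6 starts on C6, and O2 is the atom that has to take it up. The two bonds that break, H6-C6 and C9-Se1, sit on neighbouring carbons, C6 and C9, which are bonded to each other. None of the bonds to be made or broken lies in the ring or in the methoxy group.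

One molecule goes in and two come out. `COc1ccccc1[CH:6]=[CH2:9]` keeps the ring and its methoxy group, and C6-C9 gains double-bond character there. `C[Se:1][OH:2]` holds Se1, its methyl group, O2 and H6, with the former H6 on O2 and O2 now singly bonded to Se1.

Along the path the bonds change in one stage. Two conventions apply from here on: unless something else is named, barriers are counted from the minimum at the reactant end of the path and given in electronic energy, in the gas phase, at B3LYP-D3(BJ)/def2-SVP, and bond orders are Wiberg bond orders in the IAO basis. The atoms to watch along the path are H6, O2, C6, C9 and Se1. Look at H6-O2, H6-C6 and C9-Se1: once 2% of the stretch of the path in which the bonds change lies behind, the electronic energy at B3LYP-D3(BJ)/def2-SVP in the gas phase has come to 4.3 kcal/mol above the minimum at the reactant end of the path; H6-O2 measures 2.01 Å (bond order 0.05), H6-C6 measures 1.11 Å (0.87), C9-Se1 measures 2.05 Å (0.82).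

How high is the barrier on this path? The climb to the transition state comes out as a 17.5 kcal/mol barrier at B3LYP-D3(BJ)/def2-SVP in the gas phase, in electronic energy, above the minimum at the reactant end of the path. Beside it stands a 24.7 kcal/mol barrier at ωB97M-V/def2-TZVP//B3LYP-D3(BJ)/def2-SVP in the gas phase, in electronic energy, above the minimum at the reactant end of the path.

Where does the transition state lie? 41% of the stretch of the path in which the bonds change lies before the transition state. Taking H6-O2, H6-C6 and C9-Se1 as one group, how far has the change gone there? The three forming and breaking bonds have made 47% of their change in bond order at the transition state, on average: by that measure (under 40% early, over 60% late) it is central; where it lies on the way, in per cent of the stretch, is another measure. Now each of H6-O2, H6-C6 and C9-Se1 on its own: once 41% of the stretch of the path in which the bonds change lies behind, the electronic energy at B3LYP-D3(BJ)/def2-SVP in the gas phase has come to 17.5 kcal/mol above the minimum at the reactant end of the path; H6-O2 measures 1.27 Å (bond order 0.42), H6-C6 measures 1.35 Å (0.46), C9-Se1 measures 2.37 Å (0.53).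

The point at 41% of that stretch is not the path's end: its energy stands 25.7 kcal/mol above the minimum at the product end of the path. The calculation gives a -8.2 kcal/mol reaction energy at B3LYP-D3(BJ)/def2-SVP in the gas phase, in electronic energy, between the minima at the two ends of the path.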